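The drawing `FC(F)(F)[C:8]([CH:3]=[CH2:1])=[O:5].C[C:9]1=[CH:2]C1>>C[C@@:9]12C[C@@H:2]1[CH2:1][CH:3]=[C:8](C(F)(F)F)[O:5]2` carries a trifluoromethyl group on C8, next to the reacting oxygen O5, and a methyl group on the reacting carbon C9. As drawn, from left to right, this step is a hetero-Diels-Alder reaction of a heterodiene with an alkene.

On the left stands `[CH2:1]=[CH:3][C:8](=[O:5])C(F)(F)F`, an open-chain ketone. Its carbonyl carbon C8 holds O5, the trifluoromethyl group and a vinyl group, in which C3 is bonded to C8 and C1 is the methylene end. Beside it stands `C[C:9]1=[CH:2]C1`, a methylcyclopropene. Its ring double bond is C2-C9, where C2 carries one hydrogen, and a methylene carbon completes the three-membered ring. On the right stands a single bicyclic molecule, `C[C@@:9]12C[C@@H:2]1[CH2:1][CH:3]=[C:8](C(F)(F)F)[O:5]2`. A six-membered ring of O5, C8, C3, C1, C2 and C9 shares the C2-C9 edge with the three-membered ring. Two bonds form, and no pair of atoms bonded on the left stands unbonded on the right. The new bond C1-C2 joins the methylene end of the vinyl group to the ring carbon bearing hydrogen, and the new bond O5-C9 joins the oxygen to the ring carbon bearing the methyl group. C3-C8 rises to a double bond, while C1-C3, C8-O5 and C2-C9 each drop to a single bond. The product is drawn with a defined configuration at C2 and C9.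

Reaction energies are differences between the separate, relaxed molecules of the two sides; only the level of the energy changes: the geometries are those of B3LYP-D3(BJ)/def2-SVP; the comparison is of electronic energies in the gas phase. For this step the calculation gives a reaction energy of -52.6 kcal/mol at B3LYP/def2-SVP and of -59.1 kcal/mol at B3LYP-D3(BJ)/def2-SVP, a shift of -6.5 kcal/mol. Within the class, over 174 counted steps, the median shift is -6.8 kcal/mol, with eight of ten between -8.8 kcal/mol and -5.6 kcal/mol; this step is not among those counted; it lies inside that span. On a further step of the class, its reaction energy at B3LYP/def2-SVP less 6.8 kcal/mol stands for the one at B3LYP-D3(BJ)/def2-SVP, with a margin of 2.0 kcal/mol, that span's farthest reach from its median; what the margin covers is the shift's spread among the counted steps, not the error of either level. For this step the rule yields -52.6 kcal/mol less 6.8 kcal/mol, that is -59.4 kcal/mol; at B3LYP-D3(BJ)/def2-SVP the calculation gives -59.1 kcal/mol; the difference, 0.3 kcal/mol, is inside the margin.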